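What exactly changes in this alpha-diazoimine as it becomes the triazole, and what does the step's reaction energy come to?

Look at the groups on and next to the reacting atoms in the step as drawn: `COC(=O)[C:4](/[CH:8]=[N:5]/C(C)C)=[N+:2]=[N-:7]>>COC(=O)[c:4]1[cH:8][n:5](C(C)C)[n:7][n:2]1`.

The step drawn here, read from left to right, is a ring closure of an alpha-diazoimine to a 1,2,3-triazole.

A methyl ester group sits on C4, and an isopropyl group sits on N5. C8, the carbon between them, carries one hydrogen. N7 carries no group at all. The reactant is an open chain of five atoms, running N5, C8, C4, N2, N7, with N5 and N7 at its two ends. The imine double bond lies between C8 and N5, and the diazo unit runs from C4 through N2 to N7. That diazo unit holds the two formal charges of the reactant, a positive one on N2 and a negative one on N7.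

The product is a five-membered ring of two carbons and three nitrogens, and its drawing carries no formal charge. One bond is new on the product side: N5-N7 forms, joining the two ends of the chain. No link between two atoms is gone. Written with localized bonds, the ring shows a change of order elsewhere: N5-C8 and C4-N2 each drop to a single bond, and C8-C4 rises to a double bond.

Energies, geometries and harmonic frequencies alike come from B3LYP-D3(BJ)/def2-SVP, gas phase; in this class one molecule becomes another; the two reaction energies told here are taken between the reactant and the product, each at its lowest located minimum, as the product side's energy less the reactant side's. In electronic energy the reaction energy is -18.0 kcal/mol, with zero-point energy -15.8 kcal/mol: this step's correction comes to +2.2 kcal/mol. Every vibration keeps some energy even at absolute zero, its zero-point energy; as many molecules leave as entered, and what changes is how stiff the vibrations are. Across all classes, over 14,077 computed steps in which one molecule becomes another (none larger than 26 non-hydrogen atoms), the middle one of the corrections is 0.0 kcal/mol; four in five stay between -0.9 kcal/mol and +1.8 kcal/mol; so a step of no known class is estimated by its electronic reaction energy unchanged, with 1.8 kcal/mol as the margin. +2.1 kcal/mol is the median correction of 92 counted steps of this one class; four in five of them lie from +1.8 kcal/mol to +2.5 kcal/mol; this step's own correction lies inside that range. The finer rule puts the reaction energy with zero-point energy of a further step of the class at its electronic reaction energy plus 2.1 kcal/mol, margin 0.4 kcal/mol (how far that range reaches from its median); what the margin covers is the correction's spread, not the error of a reaction energy. This step by the coarser rule: -18.0 kcal/mol unchanged, against -15.8 kcal/mol from the calculation, a gap of 2.2 kcal/mol, outside that rule's margin of 1.8 kcal/mol. Worked with the class's median, -18.0 kcal/mol plus 2.1 kcal/mol comes to -15.9 kcal/mol, 0.1 kcal/mol from the computed -15.8 kcal/mol, inside the class's margin of 0.4 kcal/mol; on this step the class's rule is the closer of the two.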